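`[Au+:4]<-1(<-[C:6]2N(c3c(C)cc(C)cc3C)CCN2c2c(cc(cc2C)C)C)<-[CH:2]#[C:1]1CN[C:3](=[O:5])[C@H]1CN(CC1)c1cc(C(F)(F)F)c(cc1)Cl`

Your organic partner is a propargyl amide. A terminal alkyne, C2 and C1, leads from C1 through a methylene to the amide nitrogen, and on to the carbonyl carbon C3 with its oxygen O5. C3 carries a pyrrolidine ring, and the nitrogen of that ring holds a phenyl ring with a chlorine and a trifluoromethyl group. The alkyne sits side-on on gold, Au4. Here is the step: `[Au+:4]<-1(<-[C:6]2N(c3c(C)cc(C)cc3C)CCN2c2c(cc(cc2C)C)C)<-[CH:2]#[C:1]1CN[C:3](=[O:5])[C@H]1CN(CC1)c1cc(C(F)(F)F)c(cc1)Cl>>[Au:4](/[CH:2]=[C:1]1\C[NH+]=[C:3]([C@@H]2CCN(C2)c2ccc(Cl)c(c2)C(F)(F)F)[O:5]1)<-[C:6]1N(c2c(cc(cc2C)C)C)CCN1c1c(C)cc(cc1C)C`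

Both energies and geometries rest on OrbMol v2, which is a neural network potential. What sits on the metal? At the start Au4 bears a dimesityl imidazolidinylidene carbene. An arrow marks a ligand atom that lends electrons to the metal, and neighbouring carbons with arrows are held side-on as one unit. What changes? By the drawing, C1-O5 forms, and Au4-C1 breaks. The step is the closure of a five-membered ring by an amide oxygen on a gold-bound alkyne. The system is a singly charged cation, treated without a counterion. This is a single step of the cycle, from a complex treated as formed.

The forecaster had the drawing, the type of step and a note on the start, and no number. It reasoned that the saturated carbene, a strong sigma donor, left the cationic gold less electrophilic than a phosphite would, yet still able to activate the alkyne and to stabilise the vinyl gold to come, while the mesityl flanks pointed away from the path of O5 as it came in opposite the metal. It took the terminal alkyne to put gold nearer C2 and more positive charge on C1, which favoured exo closure at C1 and an early slip toward a hold on C2 alone. The amide, it judged, already placed O5 on the side of the propargylic methylene, so little rotation was needed, though the short tether strained that approach, and nitrogen donation made the oxygen a good nucleophile. It treated the pyrrolidine on C3 as remote, with at most faint polarising help from its aryl amine. It foresaw a modest barrier, paid partly in bending the alkyne and losing the initial side-on hold. For the product it counted a protonated oxazoline carrying the charge, a new carbon-oxygen sigma bond and a gold-vinyl bond, and with nothing present to remove the proton it settled on moderate exothermicity and a fairly early saddle point.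

Now turn to the calculation. OrbMol v2 approximates ωB97M-V with def2-TZVPD. Where does the attacking oxygen stand? C1-O5 is 2.08 Å at the top and 1.48 Å at the finish. The guess of 2.05 Å for C1-O5 at the saddle point proved 0.03 Å too short. And the gold? At the top Au4-C1 stands at 2.61 Å; it is 2.29 Å at the outset and 2.91 Å at the finish. For Au4-C1 at the saddle the forecast was 2.60 Å, 0.01 Å too short. Au4-C2 passes from 2.25 Å through 2.10 Å at the top to 2.04 Å. At the top the angle Au4-C2-C1 comes to 99°; it is 76° at the outset and 119° at the finish. The angle C6-Au4-C2 is 177° at the top and 174° at the finish. C2-C1 runs from 1.22 Å at the outset to 1.25 Å at the top and to 1.31 Å at the finish. O5-C3 is 1.22 Å at the outset, 1.23 Å at the top and 1.29 Å at the finish. Read the end of the drawing alongside these figures: the new ring runs through O5, C1, the methylene, the nitrogen and C3, that nitrogen bears a proton, and gold sits on C2 opposite its carbene.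

What does the step cost? Barriers count from the starting form, in gas-phase electronic energy; a small network trained on like steps at ωB97M-V/def2-TZVPD corrected the electronic energies. The path climbs over a barrier of 11.2 kcal/mol. The path started from one initial conformer. On the barrier the forecaster said 8.0 kcal/mol, which is 3.2 kcal/mol too low. And where does it end? Counted from the start, the final form is 2.3 kcal/mol lower, and the finish faces a barrier of 13.5 kcal/mol for the way back. On the end minus the start the forecaster named -14.0 kcal/mol, which is 11.7 kcal/mol too low.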